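`Cl[C:9]([CH:7]=[CH2:5])=[CH2:1].CN(C)C(=O)C[CH:4]=[O:3]`

If we trade the chlorine on C9 of a diene for a trifluoromethyl group, what happens to the barrier of its ring closure with an aldehyde?

Let us put both reactions on the board. The chloro member is `Cl[C:9]([CH:7]=[CH2:5])=[CH2:1].CN(C)C(=O)C[CH:4]=[O:3]>>CN(C)C(=O)C[C@@H:4]1[CH2:5][CH:7]=[C:9](Cl)[CH2:1][O:3]1`, and the trifluoromethyl member is `FC(F)(F)[C:9]([CH:7]=[CH2:5])=[CH2:1].CN(C)C(=O)C[CH:4]=[O:3]>>CN(C)C(=O)C[C@H:4]1[CH2:5][CH:7]=[C:9](C(F)(F)F)[CH2:1][O:3]1`. Both members share the aldehyde `CN(C)C(=O)CC=O`; the diene is `C=CC(=C)Cl` in one and `C=CC(=C)C(F)(F)F` in the other.

Reading the drawings, we see two bonds form, C5-C4 and C1-O3. They close a ring of six atoms: O3, C1, C9, C7, C5 and C4. Around that ring, C4-O3, C5-C7 and C9-C1 each drop to a single bond, while C7-C9 rises to a double bond.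

Now, where does the change sit? The group stands on C9, and C9 gains no new bond. C9 is joined directly to C1, one end of a forming bond. C5, an end of the other forming bond, lies one atom further off, beyond C7. So we have a group next to one new bond and further from the other. How high is the barrier in each member, and what do the two transition states look like?

For energies we keep one convention: unless something else is named, an energy here is an electronic energy at ωB97M-V/def2-TZVP on geometries from B3LYP-D3(BJ)/def2-SVP in the gas phase and a barrier is counted from the separated molecules. Each member's transition state is the exo one; the endo paths are not compared here. In the calculation, going from the chloro member to the trifluoromethyl member lowers the barrier in electronic energy above the separated molecules at ωB97M-V/def2-TZVP//B3LYP-D3(BJ)/def2-SVP in the gas phase by 6.7 kcal/mol, from 28.2 kcal/mol to 21.5 kcal/mol.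

Let us go to the transition states, with one more convention on the board: the bond orders are of Wiberg's kind, in the IAO basis, at B3LYP-D3(BJ)/def2-SVP. We start with C1-O3, the forming bond beside the group. How long is it in each member? Then C5-C4, at the other end of the ring: how long is that one? How far have the two forming bonds come, and how evenly? Setting the two members side by side, we find that the two members are about the same in the C5-C4 distance, the C1-O3 distance, the mean share of their change in bond order that the two forming bonds have made and the synchronicity, all at the transition state.

Where does each transition state stand on its path? The transition state is central in both members.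

And where does the step end? Both members arrive at a ring with a double bond between C7 and C9, and the reaction energy in electronic energy between the separate, relaxed molecules of the two sides at ωB97M-V/def2-TZVP//B3LYP-D3(BJ)/def2-SVP in the gas phase for the chloro member, -29.1 kcal/mol, is higher than that for the trifluoromethyl member, -31.7 kcal/mol.

Finally, we look at the barriers from the method behind the geometries: the barrier in electronic energy above the separated molecules at B3LYP-D3(BJ)/def2-SVP in the gas phase for the trifluoromethyl member, 15.3 kcal/mol, is lower than that for the chloro member, 22.7 kcal/mol.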